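In `[H]/N=[CH:6]\[CH:1](O)[C:4](C)=[O:3]>>[H]/N=[CH:6]\[O:3]/[C:4](C)=[CH:1]/O`, the bond to be made is C6-O3 and the bond to be broken is C6-C1. This step is classed by the bonds that change in it: a carbon-oxygen bond forms, a carbon-carbon bond breaks, a carbon-carbon single bond becomes a double bond and a carbon-oxygen double bond becomes a single bond; the other members are steps that start from one molecule, taken from two public data sets and computed anew, that share this pattern. Of a structure only the changing bonds, and which of them have an atom in common, decide on membership; 10 non-hydrogen atoms is the largest member's size.

The reactant is one open-chain molecule that holds a ketone and an imine, and the product is an isomer of it; neither structure carries a formal charge. A chain runs from the imine nitrogen through C6, C1 and C4 to O3. The nitrogen bears one hydrogen and is doubly bonded to C6, the imine carbon, which also bears one hydrogen. C1 is a saturated carbon with a hydroxyl group and one hydrogen, and it stands between C6 and C4. C4 is the ketone carbon: it bears a methyl group and is doubly bonded to O3. Both C1 and O3 are bound to C4, and C6 exchanges the one for the other as its partner. In the same step C4-C1 rises to a double bond and C4-O3 drops to a single bond. At the saddle point the reacting atoms C6, C1, C4 and O3 form a ring of four atoms. New in the product is an enol unit, with the hydroxyl group on C1 and the methyl group on C4 of the new double bond, and O3 now bears C4 and C6 as an oxygen bridge.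

In this class one molecule passes through the saddle point; level, geometries and harmonic frequencies: B3LYP-D3(BJ)/def2-SVP; an ideal gas, 298.15 K, 1 atm; barriers count from the minimum at the reactant end of the path. From electronic to Gibbs free energy a barrier adds three changes: zero-point energy, thermal enthalpy, and entropy times minus the temperature. This step's barrier goes from 62.3 kcal/mol in electronic energy to 60.1 kcal/mol in free energy: by -2.2 kcal/mol. In the 244 steps counted for this class the median correction is -1.8 kcal/mol, four in five from -3.2 kcal/mol to -0.4 kcal/mol; this step's correction lies inside that range. With only the electronic barrier of a further step in hand: take off 1.8 kcal/mol, keep 1.4 kcal/mol as margin; at least four of five counted steps lay inside. Here: 62.3 kcal/mol less 1.8 kcal/mol leaves 60.5 kcal/mol, against 60.1 kcal/mol computed: 0.4 kcal/mol apart, inside the margin.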